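`C[N:5]([C:2](C(F)F)=[O:7])[SiH:6](C)C>>C/[N:5]=[C:2](\C(F)F)[O:7][SiH:6](C)C`

`COC[C:2](=[O:7])[N:5](C)[SiH:6](C)C>>COC/[C:2]([O:7][SiH:6](C)C)=[N:5]\C`

The two reactions drawn here belong to one class: read from left to right, each is a 1,3-shift of a silyl group from nitrogen to oxygen.

In the difluoromethyl member and the methoxymethyl member alike, the reacting core is the same: an amide whose nitrogen, N5, carries a methyl group and a dimethylsilyl group, and whose carbonyl carbon, C2, holds the oxygen O7. The silicon, Si6, keeps its hydrogen and its two methyl groups throughout. Si6-O7 forms and Si6-N5 breaks. N5-C2 rises to a double bond, and C2-O7 drops to a single bond.

One group differs, and it stands on C2. The difluoromethyl member has two fluorines on the carbon attached to C2. The methoxymethyl member has a methoxy oxygen on that carbon. C2 lies between N5 and O7, the two atoms that trade the silicon. It keeps the same three neighbours, and only its bonds to N5 and O7 change order. The varied group is therefore attached directly to that central carbon, and it has no bond to Si6.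

Each product is a silyl imidate: N5 keeps its methyl group and is doubly bonded to C2, while O7 links C2 to the dimethylsilyl group.

Gaps of 1.0 kcal/mol or less are left uncalled; no structure is optimised anew in the solvent model: the geometries are the gas-phase ones; every barrier below is an electronic energy at B3LYP-D3(BJ)/def2-SVP; the two barriers have the same kind of zero: the reactant at its lowest located minimum.

In the gas phase one finds a barrier of 18.4 kcal/mol for the difluoromethyl member and of 17.2 kcal/mol for the methoxymethyl member, a gap of 1.2 kcal/mol with the methoxymethyl member as the lower.

The difluoromethyl member's barrier stands at 19.4 kcal/mol and the methoxymethyl member's at 17.6 kcal/mol in a conductor-like polarizable continuum model of acetonitrile; the gap is 1.8 kcal/mol, and the lower barrier is the methoxymethyl member's.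

From the gas phase to the conductor-like model of acetonitrile the difluoromethyl member's barrier moves by +1.0 kcal/mol and the methoxymethyl member's by +0.4 kcal/mol; the gap between the two, counted as the methoxymethyl member's barrier less the difluoromethyl member's, changes from -1.2 kcal/mol to -1.8 kcal/mol, by 0.6 kcal/mol.

Among 244 counted pairs that 171 reactions of the class form, barriers move by 0.8 kcal/mol in the median, gaps by 0.2 kcal/mol, each taken without its sign; in eight of ten pairs the gap moves by 0.5 kcal/mol at most; 162 of the pairs have a gap that is called in the gas phase: in the conductor-like model of acetonitrile the order is kept in 152 of these, turned round in none and too close to call in 10; the count takes in this pair too.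

When a further pair of the class is taken up, the gap in the conductor-like model of acetonitrile is usually found within 0.5 kcal/mol of the gap in the gas phase; a single barrier is another matter: its median move, 0.8 kcal/mol, is at least twice the gap's, 0.2 kcal/mol; the 0.5 kcal/mol comes from the spread of the gaps' moves and says nothing of the error of the continuum model.

This pair's gap moves by 0.6 kcal/mol, beyond the allowance of 0.5 kcal/mol; the methoxymethyl member has the lower barrier in the gas phase and in the conductor-like model of acetonitrile alike: the order holds.

How often such an estimate holds was counted on some computed cases of the class; for further cases it may hold less often.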